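`COC(=O)C[C:8]#[N+:6][S-:5].O=C[CH:4]=[CH2:1]>>COC(=O)C[C:8]1=[N:6][S:5][C@H:4](C=O)[CH2:1]1`

`COC(=O)C[C:8]#[N+:6][S-:5].NC(=O)[CH:4]=[CH2:1]>>COC(=O)C[C:8]1=[N:6][S:5][C@H:4](C(N)=O)[CH2:1]1`

The two reactions shown share their class: either one, taken from left to right as drawn, is a 1,3-dipolar cycloaddition of a nitrile sulfide to an alkene.

Both the formyl member and the carbamoyl member start from the same nitrile sulfide, `COC(=O)C[C:8]#[N+:6][S-:5]`, in which C8, N6 and S5 stand in a row, with a positive formal charge on N6 and a negative one on S5. The other molecule on the left-hand side is `[CH2:1]=[CH:4]C=O` in the formyl member and `[CH2:1]=[CH:4]C(N)=O` in the carbamoyl member; in each, C1 is the methylene end of the carbon-carbon double bond and C4 is its other end. The right-hand side of each reaction is one molecule, `COC(=O)C[C:8]1=[N:6][S:5][C@H:4](C=O)[CH2:1]1` for the formyl member and `COC(=O)C[C:8]1=[N:6][S:5][C@H:4](C(N)=O)[CH2:1]1` for the carbamoyl member, with a five-membered ring of C8, N6, S5, C4 and C1 and no formal charges. In both reactions the right-hand side has two bonds that the left-hand side lacks, C8-C1 and S5-C4. C1-C4 drops to a single bond, and the triple bond C8-N6 is drawn as a double bond on the right. The one group that is changed is the substituent on C4: formyl in the formyl member, carbamoyl in the carbamoyl member. On both sides it is bonded directly to C4, an atom whose bonds change: an alkene carbon on the left, a ring carbon between S5 and C1 on the right.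

Neither kind of energy has structures of its own: structures and harmonic frequencies are those of B3LYP-D3(BJ)/def2-SVP; two reaction energies within 1.0 kcal/mol of each other are too close to call; otherwise the more negative one is named as the lower; the reaction energies compared come from the single level B3LYP-D3(BJ)/def2-SVP, for the gas phase; for both members the reaction energy is taken between the separate, relaxed molecules of the two sides, right-hand side less left-hand side; the conditions behind a free energy are an ideal gas at 1 atm for each molecule, and 298.15 K; a product that is one molecule has less free motion than the two reactants had, and only the free energy counts that loss of entropy. In electronic energy the formyl member shows a reaction energy of -47.0 kcal/mol, the carbamoyl member one of -49.4 kcal/mol: a difference of 2.4 kcal/mol, and the carbamoyl member lies lower. The formyl member's reaction energy in free energy amounts to -29.7 kcal/mol, the carbamoyl member's to -30.1 kcal/mol; neither is named as the lower, since 0.4 kcal/mol is too close to call. Run the carbamoyl member's reaction forwards and the formyl member's backwards, on paper: the energy of that exchange is the carbamoyl member's reaction energy less the formyl member's. The step from electronic energy to free energy changes the reaction energy of the formyl member by +17.3 kcal/mol and that of the carbamoyl member by +19.3 kcal/mol; the difference reads -2.4 kcal/mol in electronic energy and -0.4 kcal/mol in free energy and so changes by 2.0 kcal/mol. From 621 reactions of this class 1,131 pairs were formed and counted: by size, reaction energies shift by 17.4 kcal/mol in the median and differences change by 0.7 kcal/mol; eight in ten differences change by no more than 1.4 kcal/mol; 879 pairs can be ranked in electronic energy, and in free energy the ranking is unchanged in 802, reversed in none and lost, as too close, in 77; this pair is part of that count. For a pair of the class that was not counted, take the difference in free energy to be its value in electronic energy: within 1.4 kcal/mol of that value eight times out of ten; the lower member stays the lower in 802 of 879 pairs that can be ranked; for a single reaction energy the median shift is 17.4 kcal/mol, two times the difference's 0.7 kcal/mol or more; the 1.4 kcal/mol reflects how the differences scatter, not how accurate the harmonic treatment is. In this pair the difference changes by 2.0 kcal/mol, outside the rule's 1.4 kcal/mol; and a ranking is possible in electronic energy (the carbamoyl member lower) but not in free energy.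

How often such an estimate holds was counted on some computed cases of the class; for further cases it may hold less often.

With the geometries unchanged, a better level, ωB97M-V/def2-TZVP, gives electronic reaction energies of -54.3 kcal/mol for the formyl member and -55.2 kcal/mol for the carbamoyl member. By those values the two reaction energies are too close to rank. In free energy, by the same corrections as above, they become -37.0 kcal/mol for the formyl member and -35.9 kcal/mol for the carbamoyl member, so there the formyl member has the lower reaction energy.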